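What happens to the bonds and to the energy along the path of the step `C[C@@H:6]1[CH:1]=[C:7](OC(F)(F)F)[CH2:5][S:9]1(=O)=O>>C/[CH:6]=[CH:1]\[C:7](OC(F)(F)F)=[CH2:5].O=[S:9]=O`?

Two bonds have to break, C6-S9 and C5-S9, and no bond between atoms that were unconnected has to be made. Three other bonds change their order between the two drawn ends. C6-C1 rises to a double bond. C7-C5 rises to a double bond. C1-C7 drops to a single bond.

The step drawn here, read from left to right, is a cheletropic loss of sulfur dioxide from a 3-sulfolene to a diene.

The reactant `C[C@@H:6]1[CH:1]=[C:7](OC(F)(F)F)[CH2:5][S:9]1(=O)=O` is a five-membered ring of one sulfur and four carbons. Going round it, S9 is bonded to C6, C6 to C1, C1 to C7, C7 to C5, and C5 back to S9. S9 also carries two oxygens, each drawn with a double bond. C6 holds a methyl group and one hydrogen, C7 holds a trifluoromethoxy group, and C5 is a methylene carbon. So the two carbons bonded to S9 carry different groups. Counting the drawn double bonds between carbons, the left side has one and the right side has two.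

On the right stand two molecules. S9 leaves with its two oxygens as `O=S=O`. The four carbons of the ring stay in one chain, with the methyl group on C6 and the trifluoromethoxy group on C7, as `C=C(/C=C\C)OC(F)(F)F`.

The changes of order in the chain can be read from the drawing, and the path is followed here through the two bonds to sulfur. Several things are open. Where on the path does the transition state lie? How high is the barrier? Do C6-S9 and C5-S9 change together or one after the other? And how do the two ends of the path compare in energy?

What follows is electronic energy at B3LYP-D3(BJ)/def2-SVP in the gas phase wherever nothing else is named, with each barrier counted from the minimum at the reactant end of the path. The bond orders are of Wiberg's kind, in the IAO basis.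

Starting from the reactant end, the atoms to look at are S9 and its two carbon neighbours in the ring. At 51% of the stretch of the path in which the bonds change the electronic energy at B3LYP-D3(BJ)/def2-SVP in the gas phase is 22.1 kcal/mol above the minimum at the reactant end of the path, with C6-S9 at 2.42 Å (bond order 0.29), C5-S9 at 2.25 Å (0.38).

Where, then, is the transition state? The transition state comes at 52% of the stretch of the path in which the bonds change. Judged by how far the bond changes have come, the transition state is central.

How high is the climb to it? The calculation gives the step a barrier of 22.0 kcal/mol in electronic energy above the minimum at the reactant end of the path at B3LYP-D3(BJ)/def2-SVP in the gas phase. Beside it stands a barrier of 36.7 kcal/mol in electronic energy above the minimum at the reactant end of the path at ωB97M-V/def2-TZVP//B3LYP-D3(BJ)/def2-SVP in the gas phase.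

That leaves the question of sequence for the two bonds to sulfur. Along the path the bonds change in one stage. C6-S9 reaches half of its change at 43% of the stretch of the path in which the bonds change, and C5-S9 reaches half of its change at 52% of that stretch.

Beyond the transition state, the atoms to look at are still S9 and the two carbons that are parting from it. At 77% of the stretch of the path in which the bonds change the electronic energy at B3LYP-D3(BJ)/def2-SVP in the gas phase is 17.1 kcal/mol above the minimum at the reactant end of the path, with C6-S9 at 2.68 Å (bond order 0.10), C5-S9 at 2.52 Å (0.16).

The point at 77% of that stretch is not the path's end: its energy stands 17.9 kcal/mol above the minimum at the product end of the path. The step has a reaction energy in electronic energy between the minima at the two ends of the path at B3LYP-D3(BJ)/def2-SVP in the gas phase that comes to -0.8 kcal/mol. With the geometries unchanged, a better level, ωB97M-V/def2-TZVP, gives this step a reaction energy of +12.4 kcal/mol. In electronic energy the step is therefore uphill, not downhill.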